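`Fc1c(F)c(F)c([C:1]#[N+:9][S-:2])c(F)c1F.CO[C:3]#[C:7]C`

What can anyone be sure of before any energy is computed? What the structures show, and no more. All four reactions start from the same molecule, `Fc1c(F)c(F)c([C:1]#[N+:9][S-:2])c(F)c1F`, in which C1 is bonded to N9 and N9 to S2. A ring carrying five fluorine atoms is attached at C1, N9 bears the formal positive charge and S2 the formal negative one. Its partner is an alkyne, with C3 triple-bonded to C7. C7 bears a methyl group in every member, and C3 bears the group that varies: methoxy in `C[C:7]#[C:3]OC`, bromo in `CC#CBr`, trifluoromethyl in `CC#CC(F)(F)F` and methylthio in `CC#CSC`. The varying group thus sits directly on a reacting atom, the one that will meet C1.

What has to happen? C1-C3 forms and S2-C7 forms, and the two molecules join at both ends. The methoxy member shows the whole event: `Fc1c(F)c(F)c([C:1]#[N+:9][S-:2])c(F)c1F.CO[C:3]#[C:7]C>>CO[c:3]1[c:1](-c2c(F)c(F)c(F)c(F)c2F)[n:9][s:2][c:7]1C`. Each product is a five-membered ring with nitrogen and sulfur side by side.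

How do the four groups differ as drawn? The methoxy and methylthio groups reach C3 through one atom of oxygen or sulfur, and that atom carries a methyl group. The trifluoromethyl group reaches C3 through a carbon carrying three fluorine atoms. The bromo group is a single atom bonded to C3.

Which group should make the addition easiest? A forecast made from the structures alone can be put to the test here. The forecaster reasoned that the group on C3 would decide how well the polarization of the alkyne suits the pairing of S2 with C7. It reasoned that a trifluoromethyl group would drain electron density from the alkyne and leave C7 the electron-poor site that the sulfur end wants. That member should have the lowest barrier of the four. Bromine was thought to withdraw mildly, and the bromo member should come next. The forecaster expected that the methylthio and methoxy groups would push electron density toward C7 and would make C3 the electron-poor carbon. Both barriers should go up, with S2 asked to bond to the wrong carbon. The forecaster judged that the methoxy group would be the strongest donor and would give the highest barrier, with the methylthio barrier just below it.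

To test that, one must know how the energies are counted: what follows is electronic energy at ωB97M-V/def2-TZVP on geometries from B3LYP-D3(BJ)/def2-SVP in the gas phase wherever nothing else is named, with each barrier counted from the separated molecules. The blind forecast that the barriers would rise in the order the trifluoromethyl member, the bromo member, the methylthio member and the methoxy member does not hold: in rising order of the barrier in electronic energy above the separated molecules at ωB97M-V/def2-TZVP//B3LYP-D3(BJ)/def2-SVP in the gas phase: the trifluoromethyl member, 7.0 kcal/mol; the methylthio member, 9.1 kcal/mol; the bromo member, 10.7 kcal/mol, and the methoxy member, 11.0 kcal/mol, about the same. The series covers a range of 4.0 kcal/mol between the lowest and the highest value of the barrier in electronic energy above the separated molecules at ωB97M-V/def2-TZVP//B3LYP-D3(BJ)/def2-SVP in the gas phase in the series.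

Which other quantity moves from member to member along with these numbers? A sceptic starts with the energy of the whole reaction, from the two reactants to the ring.

In rising order of the reaction energy in electronic energy between the separate, relaxed molecules of the two sides at ωB97M-V/def2-TZVP//B3LYP-D3(BJ)/def2-SVP in the gas phase: the methoxy member, -93.8 kcal/mol, and the bromo member, -93.4 kcal/mol, about the same; the trifluoromethyl member, -91.0 kcal/mol; the methylthio member, -88.9 kcal/mol.

Does the reaction energy go along with the barrier here?

Among the four members, in four of the five pairs that differ in both, the lower barrier in electronic energy above the separated molecules at ωB97M-V/def2-TZVP//B3LYP-D3(BJ)/def2-SVP in the gas phase goes with the higher reaction energy between the separate, relaxed molecules of the two sides, in the other one with the lower.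

Two terms need defining before the transition states can be read: the charges are IAO charges and the bond orders are of Wiberg's kind, in the IAO basis, at B3LYP-D3(BJ)/def2-SVP. How far along are these structures when the energy peaks? The transition state is early in all four members. What share of the bond making has happened at that point? The two forming bonds have made 18% of their change in bond order on average at the transition state of the methoxy member, and the two forming bonds have made 17% of their change in bond order on average at the transition state of the bromo member. The two forming bonds have made 18% of their change in bond order on average at the transition state of the trifluoromethyl member, and the two forming bonds have made 19% of their change in bond order on average at the transition state of the methylthio member.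

Is one of the two new bonds running in front of the other? S2-C7 and C1-C3 are about equally far along at the transition state of the bromo member. At the transition state of the trifluoromethyl member, S2-C7 and C1-C3 are about equally far along, and at the transition state of the methylthio member, S2-C7 and C1-C3 are about equally far along. How evenly do the two bonds change across all four members? The calculation assigns a synchronicity of 0.94 at the transition state of the methoxy member, beside a synchronicity of 0.96 at the transition state of the bromo member. Next stand a synchronicity of 0.92 at the transition state of the trifluoromethyl member and a synchronicity of 0.96 at the transition state of the methylthio member.

How far apart are S2 and C7 in these structures? In rising order of the length of S2-C7 at the transition state: the trifluoromethyl member, 2.69 Å, and the methylthio member, 2.71 Å, about the same; the bromo member, 2.75 Å; the methoxy member, 2.85 Å.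

Distances say where the atoms stand, but what charge do they carry? Start at C3, the atom that bears the varying group. The calculation puts 0.08 e on C3 at the transition state of the methoxy member and -0.25 e on C3 at the transition state of the bromo member. Beside these stand -0.19 e on C3 at the transition state of the trifluoromethyl member and -0.27 e on C3 at the transition state of the methylthio member.

Does the charge on C3 at the transition state go along with the barrier here?

Among the four members, in two of the four pairs that differ in both, the lower barrier in electronic energy above the separated molecules at ωB97M-V/def2-TZVP//B3LYP-D3(BJ)/def2-SVP in the gas phase goes with the more negative charge on C3 at the transition state, in the other two with the more positive: the two do not go one way together; in one further pair the barrier differs though that charge does not.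

Now C7, the atom that bears the methyl group. In rising order of the charge on C7 at the transition state: the methoxy member, -0.10 e; the methylthio member, -0.04 e; the bromo member, -0.01 e; the trifluoromethyl member, 0.05 e.

Does the charge on C7 at the transition state go along with the barrier here?

Among the four members, in four of the five pairs that differ in both, the lower barrier in electronic energy above the separated molecules at ωB97M-V/def2-TZVP//B3LYP-D3(BJ)/def2-SVP in the gas phase goes with the more positive charge on C7 at the transition state, in the other one with the more negative.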